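`COc1cccc(/[C:9]([CH3:8])=[CH:1]/[CH:5]=[O:6])c1>>COc1cccc([C:9](=[CH2:8])/[CH:1]=[CH:5]\[OH:6])c1`

`CC/[C:9]([CH3:8])=[CH:1]/[CH:5]=[O:6]>>CC[C:9](=[CH2:8])/[CH:1]=[CH:5]\[OH:6]`

The two reactions shown share their class: either one, taken from left to right as drawn, is a [1,5] sigmatropic shift of hydrogen from a methyl group, cis to the carbonyl group, to the oxygen of an enone or enal, giving a dienol.

The labelled chain is the same in the 3-methoxyphenyl member and the ethyl member. On the left-hand side of each stands an enal: O6 is double-bonded to the aldehyde carbon C5, C5 is singly bonded to C1, C1 is double-bonded to C9, and C9 carries the methyl carbon C8, which holds H8. On the right-hand side of each stands a dienol, with a methylene end at C8 and a hydroxyl group on C5. The bond H8-O6 forms and the bond H8-C8 breaks. C8-C9 rises to a double bond, C1-C5 rises to a double bond, C9-C1 drops to a single bond and C5-O6 drops to a single bond. The one group changed from member to member stands on C9: a 3-methoxyphenyl ring, bonded through a ring carbon, in the one, and an ethyl group, bonded through its methylene carbon, in the other. On both sides of each reaction this group sits on C9, an atom whose bonds change. The methoxy group stands on the ring, two ring positions along from the carbon bonded to C9.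

Lower means further towards the negative; at 1.0 kcal/mol or less apart, two reaction energies are too close to call; the same structures, those optimised at B3LYP-D3(BJ)/def2-SVP, are used at both levels; gas phase and electronic energy are common to the four reaction energies; a reaction energy is, for both members, the difference between the reactant and the product, each at its lowest located minimum, left-hand side subtracted from right-hand side. The 3-methoxyphenyl member's reaction energy at B3LYP/def2-SVP amounts to 9.8 kcal/mol, the ethyl member's to 11.0 kcal/mol; the difference comes to 1.2 kcal/mol, and the lower value belongs to the 3-methoxyphenyl member. At B3LYP-D3(BJ)/def2-SVP, 8.3 kcal/mol is computed as the reaction energy of the 3-methoxyphenyl member, 10.7 kcal/mol as that of the ethyl member; the two differ by 2.4 kcal/mol, with the 3-methoxyphenyl member the lower. Subtracting the 3-methoxyphenyl member's reaction energy from the ethyl member's gives the energy of a formal exchange: the ethyl member's reaction forwards, the 3-methoxyphenyl member's backwards. On going from B3LYP/def2-SVP to B3LYP-D3(BJ)/def2-SVP the reaction energy of the 3-methoxyphenyl member shifts by -1.5 kcal/mol, the one of the ethyl member by -0.3 kcal/mol; the difference was +1.2 kcal/mol and becomes +2.4 kcal/mol: a change of 1.2 kcal/mol. The count for this class covers 75 pairs built from 67 reactions: one reaction energy shifts by 0.4 kcal/mol and a pair's difference by 0.4 kcal/mol (median sizes); in eight pairs out of ten the difference changes by 1.0 kcal/mol at most; 49 pairs can be ranked at B3LYP/def2-SVP, and at B3LYP-D3(BJ)/def2-SVP the ranking is unchanged in 34, reversed in none and lost, as too close, in 15; this pair is part of that count. For a pair of the class that was not counted, the difference at B3LYP/def2-SVP is kept as the estimate at B3LYP-D3(BJ)/def2-SVP, with 1.0 kcal/mol either way covering eight cases out of ten; of the 49 ranked pairs the ranking survives in 34; in this class one reaction energy alone shifts no more than a difference changes: 0.4 kcal/mol against 0.4 kcal/mol in the median; whether either level is right in itself, these counts do not say. Held against that rule, this pair's difference changes by 1.2 kcal/mol, outside the rule's 1.0 kcal/mol; the 3-methoxyphenyl member stays the lower member, at B3LYP/def2-SVP and at B3LYP-D3(BJ)/def2-SVP.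

How often such an estimate holds was counted on some computed cases of the class; for further cases it may hold less often.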